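Read as drawn, `[H]/[C-:3]=[O+:5]\[H]` is a small partner: C3 carries one hydrogen and a formal negative charge, and it is joined by a double bond to O5, which carries a hydrogen and a formal positive charge. The other partner, `C=[C:1](O)[O:9]CC`, has C1 as the substituted end of a terminal alkene. C1 holds a hydroxyl group and the ether oxygen O9, and O9 in turn holds an ethyl group. In the product `C=[C:1](O)[CH:3]([O:9]CC)[OH:5]` the atom C3 stands between C1 and O9. Two bonds form, C3-C1 and C3-O9, and one bond, C1-O9, breaks. The bond C3-O5 drops to a single bond, so O5 ends as a plain hydroxyl group on C3. The alkene and the hydroxyl group on C1 are drawn alike on both sides of the arrow.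

At the saddle point C1, C3 and O9 form a three-membered ring of reacting atoms, while C3-O5 lies outside that ring. The saddle point and the minima on both sides were optimised at B3LYP-D3(BJ)/def2-SVP; each other level enters as a single point on those structures.

What remains open is a matter of numbers. How high is the barrier of this insertion, and how does its value depend on the level that is named with it? A convention is needed before any energy is quoted: the level is B3LYP-D3(BJ)/def2-SVP in the gas phase and the energies are given in electronic energy, unless something else is named; a barrier is counted from the separated molecules.

The shifts are taken in the order of the level names, starting with the one that keeps the basis set of the optimisation. In electronic energy in the gas phase, the change from B3LYP-D3(BJ)/def2-SVP to B3LYP/def2-SVP//B3LYP-D3(BJ)/def2-SVP raises the barrier, counted from the separated molecules, by 3.9 kcal/mol. For the next level, in electronic energy in the gas phase, the change from B3LYP-D3(BJ)/def2-SVP to M06-2X/def2-TZVP//B3LYP-D3(BJ)/def2-SVP raises the barrier, counted from the separated molecules, by 3.6 kcal/mol. For the remaining level, in electronic energy in the gas phase, the change from B3LYP-D3(BJ)/def2-SVP to ωB97M-V/def2-TZVP//B3LYP-D3(BJ)/def2-SVP raises the barrier, counted from the separated molecules, by 4.5 kcal/mol.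

These statements concern four levels and this one saddle point. As for the barriers themselves, with the saddle point and the minima on both sides kept as optimised at B3LYP-D3(BJ)/def2-SVP, the barrier in electronic energy above the separated molecules in the gas phase comes to 19.6 kcal/mol at B3LYP-D3(BJ)/def2-SVP, 23.5 kcal/mol at B3LYP/def2-SVP, 23.2 kcal/mol at M06-2X/def2-TZVP and 24.1 kcal/mol at ωB97M-V/def2-TZVP.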